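`C[C@@H:8]1[CH:3]=[C:9](c2ccccc2)[CH2:1][O:4][C:5]1=O>>C/[CH:8]=[CH:3]/[C:9](c1ccccc1)=[CH2:1].O=[C:5]=[O:4]`

`C[C@@H:8]1[CH:3]=[C:9](C(F)(F)F)[CH2:1][O:4][C:5]1=O>>C/[CH:8]=[CH:3]/[C:9](C(F)(F)F)=[CH2:1].O=[C:5]=[O:4]`

The pair shown is made of two reactions of a single class: from left to right as drawn, a retro-hetero-Diels-Alder loss of carbon dioxide from a 3,6-dihydro-2-pyranone to a diene each time.

The two reactions differ in a single group: a phenyl group in the phenyl member, a trifluoromethyl group in the trifluoromethyl member. The left-hand side of each holds one molecule, a six-membered ring that contains one oxygen atom, a carbonyl group and one carbon-carbon double bond. The right-hand side of each holds two molecules, an open-chain diene and carbon dioxide.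

Two bonds of the ring break, C8-C5 and C1-O4, and no connection appears between atoms that were unbonded on the left-hand side. C8-C3 rises to a double bond, and so does C9-C1. O4-C5 also rises to a double bond, which gives C5 its second double bond to oxygen. C3-C9 drops to a single bond, and it now links the two double bonds of the diene, whose chain runs C8, C3, C9, C1.

The changed group is bonded to C9 on both sides of each reaction, so it stands directly on an atom whose bonds change. On the left-hand side C9 is a ring atom; on the right-hand side it is an inner atom of the diene chain.

A reaction energy is, for both members, the difference between the separate, relaxed molecules of the two sides, left-hand side subtracted from right-hand side; neither the level nor the medium changes: each number is a reaction energy at B3LYP-D3(BJ)/def2-SVP in the gas phase; neither kind of energy has structures of its own: structures and harmonic frequencies are those of B3LYP-D3(BJ)/def2-SVP; lower means further towards the negative; at 1.0 kcal/mol or less apart, two reaction energies are too close to call; in the zero-point-corrected energy each molecule's electronic energy is raised by the zero-point energy of its harmonic vibrations.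

In electronic energy the reaction energy of the phenyl member is 1.7 kcal/mol and that of the trifluoromethyl member 0.5 kcal/mol; the difference comes to 1.2 kcal/mol, and the lower value belongs to the trifluoromethyl member.

The phenyl member has a reaction energy of -2.1 kcal/mol in the zero-point-corrected energy, the trifluoromethyl member one of -3.3 kcal/mol, so that the trifluoromethyl member lies 1.2 kcal/mol lower.

Subtracting the phenyl member's reaction energy from the trifluoromethyl member's gives the energy of a formal exchange: the trifluoromethyl member's reaction forwards, the phenyl member's backwards.

On going from electronic energy to the zero-point-corrected energy the reaction energy of the phenyl member shifts by -3.8 kcal/mol, the one of the trifluoromethyl member by -3.8 kcal/mol: the difference stays at -1.2 kcal/mol, the same to the tenth.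

In this class, where 300 pairs of 247 reactions are counted, one reaction energy shifts by 3.7 kcal/mol and a pair's difference by 0.1 kcal/mol (median sizes); in eight pairs out of ten the difference changes by 0.3 kcal/mol at most; a lower member is named in electronic energy in 215 pairs; in the zero-point-corrected energy that member stays lower in 206, gives way in none, and the call is too close in 9; that count includes this pair.

Given a further pair from this class, no correction is applied: the difference in electronic energy is taken over in the zero-point-corrected energy, and eight times out of ten that misses by 0.3 kcal/mol or less; the lower member stays the lower in 206 of 215 pairs that can be ranked; the 0.1 kcal/mol of a difference compares with 3.7 kcal/mol for a reaction energy on its own: at least double; what is measured is the change of the kind of energy, not the error of the harmonic treatment.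

In this pair the difference is the same to the tenth at both settings, within the rule's 0.3 kcal/mol; the ranking is the same both times: the trifluoromethyl member lies lower in electronic energy and in the zero-point-corrected energy.

How often such an estimate holds was counted on some computed cases of the class; for further cases it may hold less often.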